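`c1n[cH:8][n:3][n:1][cH:5]1.COC(C)(C)[C:9]#[CH:7]`

C5-C9, C8-C7, C5-N1 and N3-C8 are the bonds to make and break in `c1n[cH:8][n:3][n:1][cH:5]1.COC(C)(C)[C:9]#[CH:7]>>COC(C)(C)[c:9]1[cH:5]cn[cH:8][cH:7]1.[N:1]#[N:3]`.

The step drawn here, read from left to right, is a Diels-Alder reaction of a triazine or pyridazine with an alkyne in which dinitrogen leaves in the same kinetic step.

From the saddle point the path followed at this level leads down to the aromatic ring and dinitrogen; at the bicyclic adduct's geometry, far below the saddle point, it crosses a nearly flat shelf, falling only a little, without stopping at a minimum: on this path cycloaddition and loss of dinitrogen are one step.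

The ring partner `c1[cH:5][n:1][n:3][cH:8]n1` is a six-membered ring of three carbons and three nitrogens. N1 and N3 are bonded to each other, C5 sits on N1 and C8 sits on N3, and each of these two carbons carries one hydrogen. An unlabelled carbon and an unlabelled nitrogen link C5 to C8 on the other side of the ring. The alkyne `[CH:7]#[C:9]C(C)(C)OC` is terminal: C7 carries one hydrogen, and C9 carries a carbon with two methyl groups and a methoxy group. C5-C9 forms and C8-C7 forms, so the two alkyne carbons bridge C5 and C8. C5-N1 breaks and N3-C8 breaks, and N1 and N3 leave as `N#N`. The new ring in `COC(C)(C)[c:9]1[cH:5]cn[cH:8][cH:7]1`, a pyridine, holds C5, C9, C7 and C8 with the two unlabelled atoms; C9 now bears the carbon with the methyl and methoxy groups, and C5, C7 and C8 each bear a hydrogen.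

The geometries come from B3LYP-D3(BJ)/def2-SVP; the barriers, electronic energies in the gas phase, count from the separated molecules.

-0.2 kcal/mol: by so much this step's barrier moves from M06-2X/def2-TZVP, 20.7 kcal/mol, to ωB97M-V/def2-TZVP, 20.5 kcal/mol.

In its class 296 steps are computed alike, median move -0.5 kcal/mol; eight of ten of those steps lie between -1.0 kcal/mol and -0.1 kcal/mol: this step lies inside that span.

The class's median move, -0.5 kcal/mol, is slight, and the allowance is what counts; for a next step computed alike, put the ωB97M-V/def2-TZVP barrier at the M06-2X/def2-TZVP barrier plus the class's median, allowance 0.5 kcal/mol: in eight of ten cases or more a counted step stayed within the allowance.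

With no median added, this step's two barriers, 20.7 kcal/mol and 20.5 kcal/mol, are 0.2 kcal/mol apart; once the median is added the distance is 0.3 kcal/mol (the sum: 20.2 kcal/mol): within the allowance; here the barrier at M06-2X/def2-TZVP taken as it is lies nearer than the sum.

The 296 steps counted include this step.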